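`[CH:8]#[CH:3].COC(=O)C[S:9][OH:1]`

The bonds to be made are C8-H1 and C3-S9, and the bond to be broken is O1-H1, in the reaction `[CH:8]#[CH:3].COC(=O)C[S:9][OH:1]>>COC(=O)C[S@:9]([CH:3]=[CH2:8])=[O:1]`. As drawn, from left to right, this step is a syn addition of a sulfenic acid to an alkyne over five centres, giving the vinyl sulfoxide. One reactant is ethyne, whose two carbons, C3 and C8, each carry one hydrogen and are joined by a triple bond. The other is the sulfenic acid `COC(=O)C[S:9][OH:1]`: S9 is bonded to O1, which carries H1, and to a methylene carbon that bears the methyl ester group. In the product, C8-C3 stands as a double bond. C3 bears S9 and its own hydrogen, and C8 is now a terminal methylene end that holds the former H1. S9 bears C3, the methylene carbon and O1, now drawn doubly bonded to it as the sulfoxide oxygen, and the drawing gives S9 one defined configuration. Gas phase, electronic energies, barriers from the separated molecules; the geometries come from B3LYP-D3(BJ)/def2-SVP. This step's barrier reads 10.2 kcal/mol at B3LYP-D3(BJ)/def2-SVP and 16.0 kcal/mol at ωB97M-V/def2-TZVP, a move by +5.8 kcal/mol. The moves of 338 steps computed alike in its class have the median +6.1 kcal/mol; eight of ten moves range from +5.4 kcal/mol to +6.8 kcal/mol: this step lies inside that span. For a next step computed alike, put the ωB97M-V/def2-TZVP barrier at the B3LYP-D3(BJ)/def2-SVP barrier plus the class's median, allowance 0.7 kcal/mol: for eight of ten or more of the counted steps the allowance was enough. If nothing is added, this step's barrier at B3LYP-D3(BJ)/def2-SVP is 5.8 kcal/mol off the one at ωB97M-V/def2-TZVP; the sum with the median is 16.3 kcal/mol, 0.3 kcal/mol the distance left: within the allowance. This step is itself among the 338 steps counted.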